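`N#C[C@@H]1C[C@@H:9]1[CH:6]=O`

Ring of four reacting atoms at the saddle point: H6, C6, C9 and H9, with every bond that changes lying inside it. The step as drawn: `N#C[C@@H]1C[C@@H:9]1[CH:6]=O>>[H][H].N#C[C@@H]1C[C:9]1=[C:6]=O`.

Reading the structures: C6 is the aldehyde carbon and carries H6. C9 is the ring carbon attached to it and carries H9. The three-membered carbon ring stays closed, and the cyano group stays on its own ring carbon, a neighbour of C9. C6-H6 breaks and C9-H9 breaks. H6-H9 forms, and that molecule leaves as `[H][H]`. C6-C9 rises to a double bond. What remains is `N#C[C@@H]1C[C:9]1=[C:6]=O`, with C9 double-bonded to C6 and C6 double-bonded to the oxygen. Count for later: two bonds break, one forms, and one carbon-carbon bond changes order, all in the same step.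

The saddle point and the minima on both sides were optimised at B3LYP-D3(BJ)/def2-SVP, the geometry's own level. M06-2X/def2-TZVP and ωB97M-V/def2-TZVP are single points on those same structures.

Open questions for this saddle point: how high is the barrier at the geometry's own level? What do the two other levels give for it? What is the reaction energy at each of the three? And how far, and in which direction, does each single-point barrier stand from the starting number?

Convention for everything below: barriers are counted from the minimum at the reactant end of the path; unless something else is named they are given in electronic energy, in the gas phase, at B3LYP-D3(BJ)/def2-SVP. The starting number is a barrier of 90.2 kcal/mol in electronic energy above the minimum at the reactant end of the path at B3LYP-D3(BJ)/def2-SVP in the gas phase. Next comes a barrier of 95.7 kcal/mol in electronic energy above the minimum at the reactant end of the path at M06-2X/def2-TZVP//B3LYP-D3(BJ)/def2-SVP in the gas phase. The third number for the saddle point is a barrier of 94.3 kcal/mol in electronic energy above the minimum at the reactant end of the path at ωB97M-V/def2-TZVP//B3LYP-D3(BJ)/def2-SVP in the gas phase.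

Now the two ends of the path, the aldehyde on one side and the two products on the other. The calculation puts the step at a 43.9 kcal/mol reaction energy in electronic energy between the minima at the two ends of the path at B3LYP-D3(BJ)/def2-SVP in the gas phase. Next comes a 44.1 kcal/mol reaction energy in electronic energy between the minima at the two ends of the path at M06-2X/def2-TZVP//B3LYP-D3(BJ)/def2-SVP in the gas phase. The third entry is a 45.8 kcal/mol reaction energy in electronic energy between the minima at the two ends of the path at ωB97M-V/def2-TZVP//B3LYP-D3(BJ)/def2-SVP in the gas phase.

Back to the barrier, for the gap between each single-point number and the starting one, levels in the same order as above. In electronic energy in the gas phase, the change from B3LYP-D3(BJ)/def2-SVP to M06-2X/def2-TZVP//B3LYP-D3(BJ)/def2-SVP raises the barrier, counted from the minimum at the reactant end of the path, by 5.5 kcal/mol. For the remaining level, in electronic energy in the gas phase, the change from B3LYP-D3(BJ)/def2-SVP to ωB97M-V/def2-TZVP//B3LYP-D3(BJ)/def2-SVP raises the barrier, counted from the minimum at the reactant end of the path, by 4.1 kcal/mol.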